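Two bonds have to form in `C[C:7](Cl)=[C:9]=O.CC(C)[C:2](C)=[C:3]=O>>CC(C)[C@@:2]1(C)[C:9](=O)[C@:7](C)(Cl)[C:3]1=O`: C7-C3 and C9-C2. What has to give way is one order of each of two double bonds: C7-C9 drops to a single bond, and C2-C3 drops to a single bond. C7 carries a methyl group and a chlorine, C2 carries a methyl group and an isopropyl group, and C3 and C9 each keep their oxygen. Each carbon that bears oxygen takes its new bond to the carbon of the other molecule that bears no oxygen. Each molecule thus brings two carbons to the ring, and the four atoms C2, C9, C7 and C3 close up into a four-membered ring. The step drawn here, read from left to right, is a [2+2] cycloaddition of two ketenes to a cyclobutane-1,3-dione.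

The saddle point of this step and the minima on both sides were optimised at B3LYP-D3(BJ)/def2-SVP. The levels B3LYP/def2-SVP, B3LYP-D3(BJ)/def2-TZVP and M06-2X/def2-TZVP are single points on those same structures. Two questions are open. How high is the barrier at each of the four levels, and how far does each of the other three stand from the level of the geometry? And what does each level give for the reaction energy?

The level is B3LYP-D3(BJ)/def2-SVP in the gas phase and the energies are given in electronic energy, unless something else is named; a barrier is counted from the separated molecules.

Begin with the shifts. What happens at the level that keeps the basis set of the geometry and differs in the dispersion term? Set against B3LYP-D3(BJ)/def2-SVP, B3LYP/def2-SVP//B3LYP-D3(BJ)/def2-SVP raises the barrier, counted from the separated molecules, by 8.4 kcal/mol, both in electronic energy in the gas phase. And with the dispersion term kept and the basis set exchanged? Set against B3LYP-D3(BJ)/def2-SVP, B3LYP-D3(BJ)/def2-TZVP//B3LYP-D3(BJ)/def2-SVP raises the barrier, counted from the separated molecules, by 4.8 kcal/mol, both in electronic energy in the gas phase. And where functional and basis set both differ? Set against B3LYP-D3(BJ)/def2-SVP, M06-2X/def2-TZVP//B3LYP-D3(BJ)/def2-SVP raises the barrier, counted from the separated molecules, by 6.5 kcal/mol, both in electronic energy in the gas phase.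

With the shifts settled, how high is the barrier itself at each level? With the saddle point and the minima on both sides kept as optimised at B3LYP-D3(BJ)/def2-SVP, the barrier in electronic energy above the separated molecules in the gas phase comes to 15.9 kcal/mol at B3LYP-D3(BJ)/def2-SVP, 24.3 kcal/mol at B3LYP/def2-SVP, 20.8 kcal/mol at B3LYP-D3(BJ)/def2-TZVP and 22.4 kcal/mol at M06-2X/def2-TZVP.

The second question leaves the saddle point and turns to the two ends of the step, the separate reactants and the separate product. The structures as optimised carry a reaction energy in electronic energy between the separate, relaxed molecules of the two sides at B3LYP-D3(BJ)/def2-SVP in the gas phase that comes to -37.2 kcal/mol. In the same order of levels, the next entry is a reaction energy in electronic energy between the separate, relaxed molecules of the two sides at B3LYP/def2-SVP//B3LYP-D3(BJ)/def2-SVP in the gas phase that comes to -27.8 kcal/mol. After it stands a reaction energy in electronic energy between the separate, relaxed molecules of the two sides at B3LYP-D3(BJ)/def2-TZVP//B3LYP-D3(BJ)/def2-SVP in the gas phase that comes to -29.3 kcal/mol. The series closes with a reaction energy in electronic energy between the separate, relaxed molecules of the two sides at M06-2X/def2-TZVP//B3LYP-D3(BJ)/def2-SVP in the gas phase that comes to -32.7 kcal/mol.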